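The question is which bonds change in `CC(=O)[N-:5]/[N+:1](C)=[N:7]/C.COC(=O)O[CH:9]=[CH2:6]>>COC(=O)O[C@@H:9]1[N:5](C(C)=O)[N:1](C)[N:7](C)[CH2:6]1`, and what barrier the calculation gives for this step.

In `CC(=O)[N-:5]/[N+:1](C)=[N:7]/C`, N5 bears an acetyl group through its carbonyl carbon and carries the formal negative charge. N1, the central nitrogen of the chain, bears a methyl group and the formal positive charge, and it is double-bonded to N7, which bears a methyl group of its own. N5 and N7 are the two ends of the chain, and N1 is the neighbour of each. In `COC(=O)O[CH:9]=[CH2:6]`, C9 bears one hydrogen and the oxygen of a methyl carbonate group, and C6 is a methylene end, joined to C9 by the double bond.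

The step drawn here, read from left to right, is a 1,3-dipolar cycloaddition of an azimine to an alkene.

Read from the labels, N7-C6 forms as a new bond, and N5-C9 forms as a new bond. This joins the methyl-bearing end of the chain to the methylene end, and the acetyl-bearing end to the carbon that bears the carbonate oxygen. N7-N1 drops to a single bond, and C6-C9 drops to a single bond. No atom leaves either molecule. The product `COC(=O)O[C@H:9]1[CH2:6][N:7](C)[N:1](C)[N:5]1C(C)=O` is a five-membered ring of three nitrogens and two carbons, and it has no formal charges. In this ring N5 bears the acetyl group, N1 and N7 each bear a methyl group, C6 is a methylene carbon, and C9 bears the carbonate oxygen and one hydrogen and is drawn as a stereocentre.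

The geometries come from B3LYP-D3(BJ)/def2-SVP; the barriers, electronic energies in the gas phase, count from the separated molecules. The path computed for this step runs through the exo saddle point. 15.3 kcal/mol at B3LYP/def2-SVP, 5.8 kcal/mol at B3LYP-D3(BJ)/def2-SVP: this step's barrier moves by -9.5 kcal/mol between the two. The 154 steps of its class computed alike show -10.3 kcal/mol in the median for that change, eight of ten between -11.6 kcal/mol and -8.5 kcal/mol: this step lies inside that span. What to allow for on a next step of this class computed alike: 1.8 kcal/mol around the barrier at B3LYP/def2-SVP with the class's median added, as in eight of ten or more of these steps. On this step itself 15.3 kcal/mol with the median added gives 5.0 kcal/mol, 0.8 kcal/mol from the 5.8 kcal/mol at B3LYP-D3(BJ)/def2-SVP: within that allowance. This step's barrier is better taken from ωB97M-V/def2-TZVP, which on the same geometries gives 13.3 kcal/mol.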